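Two reactions are on the board for you today: the first reaction, `C[CH:4]=[CH2:13].C[C:6](=[C:12]=O)[CH3:15]>>C[C:6]([C:12](=O)[CH2:13][CH2:4]C)=[CH2:15]`, and the second reaction, `[O-:7][NH+:14]=[CH2:1].C[N:2]=[C:5]=O>>C[N:2]1[O:7][NH:14][CH2:1][C:5]1=O`. Start with the named atoms, and start on the left side of the first drawing. The molecule with the double bond at its end is propene. C4 is the inner carbon of that double bond, the one that carries the methyl group and one hydrogen, and C13 is the methylene end. Its partner is dimethylketene. C12 is the central carbon of the ketene, with one double bond to oxygen and another to C6. C6 carries two methyl groups. C15 is the carbon of one of them, and H15 is one of the three hydrogens on C15. That gives you six named atoms, five carbons and one hydrogen; the oxygen and the remaining two methyl carbons go unlabelled.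

Now the left side of the second drawing. C1 is the methylene carbon of a nitrone, joined by a double bond to N14. N14 carries one hydrogen and the formal positive charge. O7 is joined to N14 by a single bond and carries the formal negative charge. The partner is methyl isocyanate. N2 is its nitrogen, which bears the methyl group and has a double bond to C5. C5 is the central carbon, with its other double bond going to an oxygen that has no label. Here you have five named atoms, two carbons, two nitrogens and one oxygen, and no hydrogen among them.

What has to change in propene and the ketene to reach the right side? C12-C13 forms: the methylene end of propene is now joined to the central carbon of the ketene. H15-C4 forms and C15-H15 breaks: the hydrogen has gone from the methyl carbon of the ketene to the inner carbon of propene. That is two bonds that form and one that breaks. Three further bonds change order as drawn. C15-C6 rises to a double bond, and the old methyl carbon C15 is now a methylene end. C6-C12 drops to a single bond. C4-C13 drops to a single bond, and C4 now carries two hydrogens, one of them the former H15. The right side is one open-chain molecule, a ketone. Its carbonyl carbon C12 has C6 on one side and C13 on the other. C6 bears a methyl group and the double bond to C15, and from C13 runs an unbranched propyl chain that ends in the old methyl group of propene. The two double bonds on one carbon have gone, and so has the double bond of propene; a new carbon-carbon double bond stands beside the carbonyl group. At the transition state the reacting atoms form a ring of six atoms, and you can walk round it in the drawing: H15, C4, C13, C12, C6, C15.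

Read the second drawing the same way. C1-C5 forms, joining the methylene carbon of the nitrone to the central carbon of the isocyanate. N2-O7 forms, joining the nitrogen of the isocyanate to the oxygen of the nitrone. Two bonds form, and no bond breaks. C1-N14 drops to a single bond, and N2-C5 drops to a single bond. O7 stays attached to N14 on both sides of the arrow, and N14 keeps its hydrogen. Both formal charges have gone from the right side. The product is a ring of five atoms: N2, O7, N14, C1, C5. N2 still bears the methyl group, and C5 is now a carbonyl carbon between C1 and N2. In that ring a nitrogen, an oxygen and a nitrogen stand in a row. At the transition state the reacting atoms form a ring of five atoms, and they are the atoms of that product ring. Every hydrogen here stays on the atom that carried it: those of the methyl group on N2, the two on C1 and the one on N14.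

Where are the two alike? Each left side has two molecules and each right side has one. In each reaction one partner has a central carbon with two double bonds, one of them to oxygen, and that carbon takes a new bond to carbon and ends as a carbonyl carbon. In each reaction the other partner brings a double bond with a methylene end, and that methylene carbon is the one that joins. They part in other places. The first reaction passes a hydrogen from one molecule to the other and ends as an open chain; the second reaction passes none and ends as a ring. The first drawing has one oxygen and no nitrogen; the second drawing has two oxygens and two nitrogens, and formal charges on its left side. Count the bonds to hydrogen on the left sides: propene has six and the ketene six, the nitrone three and methyl isocyanate three. Side by side on the board, one or more of the bonds that form or break in the first reaction end at a hydrogen atom, in the second reaction none does; both start from two molecules and end as one; the two are paired because their electronic barriers lie within 5.0 kcal/mol, their heavy atoms within three, they share no molecule and are not of one class.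

The level is ωB97M-V/def2-TZVP on geometries from B3LYP-D3(BJ)/def2-SVP in the gas phase throughout; each barrier is counted from the separated molecules. Zero-point and thermal terms come from a frequency calculation at B3LYP-D3(BJ)/def2-SVP, at 298.15 K. The first reaction's barrier in kcal/mol: electronic energy 38.4; with zero-point energy 37.7; enthalpy 36.8; free energy (harmonic, 1 atm) 49.2; free energy (low modes after Grimme, 1 M) 47.9. From electronic energy to free energy, the second reaction's barrier in kcal/mol reads 36.1 (electronic energy), 37.5 (zero-point energy added), 36.4 (enthalpy), 50.0 (free energy, harmonic, 1 atm), 47.8 (free energy, low modes after Grimme, 1 M). Moving the standard state from 1 atm to 1 M lowers both free-energy barriers by 1.9 kcal/mol at 298.15 K (RT ln 24.46): in each reaction two molecules become one saddle point. Apart from the standard state, the last step moves the first reaction's barrier by about +0.7 and the second's by about -0.3 kcal/mol: the low modes' treatment after Grimme.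

In electronic energy the first reaction's barrier is the higher by 2.3 kcal/mol; in free energy (low modes after Grimme, 1 M) the two lie within 1.0 kcal/mol of each other: the gap has closed to within that mark. Zero-point energy gives -2.1, the step to enthalpy +0.2, the step to free energy -1.2 and the last step +0.9 kcal/mol to the first reaction's barrier less the second's: in sum -2.2 kcal/mol, from +2.3 kcal/mol in electronic energy to +0.1 kcal/mol in free energy (low modes after Grimme, 1 M); a plus raises the first reaction's barrier against the second's. Of the four steps zero-point energy moves the gap most; in 57 of every 100 pairs of this kind (a hydrogen at the changing bonds in one reaction alone; both from two molecules to one) drawn as this one is, computed alike, in which one step leads at all, the same step leads; the parts of zero-point energy and of the last step have opposite signs. Zero-point energy shifts the first reaction's barrier by -0.7 and the second reaction's by +1.4 kcal/mol; 2.1 kcal/mol lies between the two steps, and the lower one is the first reaction's.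

C15-H15, the bond that breaks, sits in a methyl group on C6 of the ketene, next to the central carbon C12. In the calculation, the first reaction has twelve modes above 2,500 cm-1 in the two separate molecules and eleven at the saddle point; the second has six and six; in both the first count equals the number of bonds to hydrogen atoms; C15-H15, the one bond to hydrogen that breaks in the first reaction, stands beside one such mode that is missing at its saddle point; the second reaction has no bond to hydrogen that breaks and keeps every such mode. Taking the stretches of bonds to hydrogen and then everything else, the first reaction's zero-point step has -4.3 from the modes above 2,500 cm-1 and +3.6 kcal/mol from all other modes together, the second's -0.3 and +1.7 kcal/mol: the part of the modes above 2,500 cm-1 is the lower in the first reaction, by 4.0 kcal/mol. For our two reactions, as in 67 of 100 pairs of this kind, the reaction with a hydrogen among the atoms whose bonds form or break has the lower zero-point step; this share is counted over all pairs of the kind, and asks only which zero-point step is the lower. In the first reaction one stretch of a bond to hydrogen, a mode above 2,500 cm-1, is there in the two separate molecules and not at the saddle point: that of the bond that breaks; its zero-point energy comes off the barrier; of the 4.0 kcal/mol that the modes above 2,500 cm-1 put between the two zero-point steps, all other modes together take back 1.9 kcal/mol.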